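`Clc1ccc([CH:7]=[N+:9]=[N-:8])cc1.C[C:6]1=[CH:3]C1`

To make: C7-C3 and N8-C6. To break: nothing outright, but in `Clc1ccc([CH:7]=[N+:9]=[N-:8])cc1.C[C:6]1=[CH:3]C1>>C[C@@:6]12C[C@@H:3]1[C@@H:7](c1ccc(Cl)cc1)[N:9]=[N:8]2` C3-C6 drops to a single bond and C7-N9 drops to a single bond. The step drawn here, read from left to right, is a 1,3-dipolar cycloaddition of a diazo compound to an alkene. The diazo compound is para-chlorophenyl diazomethane: C7 carries one hydrogen and the aryl ring, and it is doubly bonded to N9, which in turn is doubly bonded to the terminal N8. As drawn, N9 has the formal plus charge and N8 the formal minus. The alkene is methylcyclopropene: C6 and C3 are its two alkene carbons, in a three-membered ring closed by an unlabelled methylene carbon. C6 carries the methyl group and C3 carries one hydrogen. The product side is one fused bicyclic molecule. C6, C3, C7, N9 and N8 make up a five-membered ring, which shares the edge C3-C6 with the three-membered ring. N9 and N8 carry no formal charge there. The drawing specifies the configuration at C6, C3 and C7, all three stereocentres in the product. Each reaction energy is taken between the separate, relaxed molecules of the two sides; all energies are electronic energies in the gas phase; one set of geometries, optimised at B3LYP-D3(BJ)/def2-SVP, serves both levels. For this step the calculation gives a reaction energy of -53.7 kcal/mol at B3LYP-D3(BJ)/def2-SVP and of -61.3 kcal/mol at ωB97M-V/def2-TZVP; the shift is -7.6 kcal/mol. For this class (719 counted steps), the median shift is -5.9 kcal/mol, with eight of ten between -7.4 kcal/mol and -4.4 kcal/mol; this step, one of those counted, lies under that span. For a further step in this class, the class's rule gives that step's reaction energy at ωB97M-V/def2-TZVP as the one at B3LYP-D3(BJ)/def2-SVP less 5.9 kcal/mol, give or take 1.5 kcal/mol, that span's farthest reach from its median; such a margin covers the move from one level to the other and says nothing of the error left at the second. This step by the rule: -53.7 kcal/mol less 5.9 kcal/mol comes to -59.6 kcal/mol; at ωB97M-V/def2-TZVP the calculation gives -61.3 kcal/mol, a gap of 1.7 kcal/mol, outside the margin.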